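Student: Which bonds change when these two ketenes react, and what can I carry from this barrier to a further reaction of the same class?

Tutor: Read the groups on the reacting atoms straight off the drawing: `FC=[C:2]=[O:4].CC(C)[C:3](C)=[C:7]=O>>CC(C)[C@@:3]1(C)/[C:2](=C/F)[O:4][C:7]1=O`. The step drawn here, read from left to right, is a [2+2] cycloaddition of two ketenes to a 4-alkylidene beta-lactone (the diketene type).

In the fluorine-bearing ketene, C2 is the central carbon. It has a double bond to O4 and a double bond to the end carbon, and that end carbon bears one fluorine and one hydrogen. In the other ketene, C7 is the central carbon, with a double bond to an unlabelled oxygen and a double bond to C3. C3 is the end carbon of this molecule, and it bears a methyl group and an isopropyl group and has no hydrogen. The four reacting atoms are C2 and O4 from the one molecule, C3 and C7 from the other.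

Two bonds form, and each joins one molecule to the other. C3-C2 forms between the end carbon of the dialkyl ketene and the central carbon of the fluorine-bearing ketene. C7-O4 forms between the central carbon of the dialkyl ketene and the oxygen of the fluorine-bearing ketene. Two drawn double bonds change as well: C3-C7 drops to a single bond, and C2-O4 drops to a single bond. No bond breaks outright, and no atom leaves.

The product has a new four-membered ring, running C3, C2, O4, C7. C3 now bears four different groups and is a stereocentre. C2 bears the fluorine-carrying carbon by a double bond outside the ring, and C7 bears the carbonyl oxygen.

In this class two molecules meet at the saddle point; level, geometries and harmonic frequencies: B3LYP-D3(BJ)/def2-SVP, gas phase; both barriers count from the separated molecules. The energy that vibrations keep at absolute zero, the zero-point energy, differs between starting point and saddle point: that difference is added. In electronic energy 6.0 kcal/mol, with zero-point energy 8.0 kcal/mol: this reaction's correction comes to +2.0 kcal/mol. 272 reactions of the class are counted: their median correction is +1.3 kcal/mol, and four of five run from +0.8 kcal/mol to +1.9 kcal/mol. What to try on a further reaction of the class: add 1.3 kcal/mol, allow a margin of 0.6 kcal/mol; at least four cases in five stayed inside that. For this reaction the sum is 7.3 kcal/mol, the computed barrier 8.0 kcal/mol: a gap of 0.7 kcal/mol, outside the margin.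

How often such an estimate holds was counted on some computed cases of the class; for further cases it may hold less often.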